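The bonds to make and break can be read off the drawn reaction: `CCOC(=O)[C:5](=[O:10])[CH:1]=[C:8]=[O:3].C[C:6](C(F)(F)F)=[O:2]>>CCOC(=O)[C:5]1=[CH:1][C:8](=[O:3])[O:2][C@:6](C)(C(F)(F)F)[O:10]1`. As drawn, from left to right, this step is a [4+2] cycloaddition of an alpha-oxoketene with a carbonyl compound to a 1,3-dioxin-4-one.

Two new bonds have to be made, O10-C6 and C8-O2, and no pair of bonded atoms is parted outright: every other change is a change of bond order between atoms that stay joined. The alpha-oxoketene `CCOC(=O)[C:5](=[O:10])[CH:1]=[C:8]=[O:3]` supplies four atoms of the new ring. Its ethyl ester group stands on C5, the ketone carbon that carries O10. C5 is joined to C1, a carbon with one hydrogen, and C1 is double-bonded to C8, which is double-bonded in turn to O3. The other molecule, `C[C:6](=[O:2])C(F)(F)F`, is a ketone that supplies two atoms: its carbonyl carbon C6 bears a methyl group and a trifluoromethyl group, and its carbonyl oxygen is O2.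

O10 bonds to C6, and O2 bonds to C8, the carbon between C1 and O3. O10-C5 drops to a single bond, C5-C1 rises to a double bond, C1-C8 drops to a single bond, and C6-O2 drops to a single bond. What is new in the product is a six-membered ring of O10, C5, C1, C8, O2 and C6. C6 now bears two ring oxygens beside its methyl and trifluoromethyl groups and is drawn with one configuration. C5 holds the ethyl ester group on the new ring double bond, and C8 is now a carbonyl carbon in the ring, with O3 drawn doubly bonded to it.

Geometries from B3LYP-D3(BJ)/def2-SVP; on them electronic energies in the gas phase, barriers from the complex of the two partners. The two molecules first bind to a complex that lies 3.0 kcal/mol below them at B3LYP/def2-SVP; from the separated molecules the saddle point stands at 5.9 kcal/mol: the barriers here count from the complex, where the climb starts. The depth of the complex is no sharp number here: in a double-zeta basis close partners borrow each other's basis functions, and that lowers both the complex and the transition state by a few kcal/mol against the separated molecules. At B3LYP/def2-SVP this step's barrier is 8.9 kcal/mol, at B3LYP-D3(BJ)/def2-SVP 8.6 kcal/mol: a move by -0.3 kcal/mol. For that change the class's median is -0.7 kcal/mol over 248 steps computed alike; eight of ten lie between -1.7 kcal/mol and +1.4 kcal/mol; this step lies inside that span. For a next step of this class computed alike: add the class's median to the barrier at B3LYP/def2-SVP and allow for 2.1 kcal/mol: in eight of ten or more of these steps the sum lay that near the barrier at B3LYP-D3(BJ)/def2-SVP. For this step the sum is 8.2 kcal/mol and the barrier at B3LYP-D3(BJ)/def2-SVP 8.6 kcal/mol: 0.4 kcal/mol apart, within the allowance; with nothing added the two barriers lie 0.3 kcal/mol apart; this step is one of the 248 steps counted.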